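Which bonds change in the step `O[CH2:5][O:3][CH2:2][OH:6]>>[O:3]=[CH2:2].O[CH2:5][OH:6]`, and what margin belongs with its barrier? The ring of atoms in which the bonds change holds four atoms at the saddle point: C5, O3, C2 and O6. Sorted by what happens to the bonds, this step stands with steps that start from one molecule, from two public data sets, recomputed at one level, in which likewise a carbon-oxygen bond forms, two carbon-oxygen bonds break and a carbon-oxygen single bond becomes a double bond. The sorting looks at the changing bonds and at which of them share an atom, at nothing beyond in the molecule; the members hold up to 10 non-hydrogen atoms. The reactant is a neutral open chain of five non-hydrogen atoms, with O3 as the bridge between two methylene carbons, C2 and C5. O3 holds two single bonds to carbon and carries no hydrogen. Each methylene carbon bears two hydrogens and a hydroxyl group: on C2 the hydroxyl oxygen is O6, and on C5 it is an unlabelled oxygen. C5 and O6 share no bond in the reactant; O3 and C2 separate them along the chain. At C2, C2-O6 breaks and C2-O3 rises to a double bond. At C5, C5-O3 breaks and C5-O6 forms. The chain gives two molecules: C2 and O3 make up formaldehyde, with two hydrogens on C2 and none on O3, and C5 in methanediol bears O6 as its new hydroxyl group beside the unlabelled one. The two barriers are taken from the minimum at the reactant end of the path; one level serves throughout, B3LYP-D3(BJ)/def2-SVP in the gas phase, for geometries and harmonic frequencies too; in this class one molecule passes through the saddle point. No vibration is ever at rest; what all of them keep at absolute zero is the zero-point energy, and its change enters the barrier. In electronic energy the barrier is 74.2 kcal/mol, with zero-point energy 70.8 kcal/mol: this step's correction comes to -3.4 kcal/mol. Counted over 110 of the class's steps, the correction has a median of -2.7 kcal/mol; the middle four fifths reach from -3.4 kcal/mol to -1.6 kcal/mol; the step told here lies at the lower end of that range. To estimate a further step of this class, take 2.7 kcal/mol off its electronic barrier and expect to be within 1.1 kcal/mol, as for at least four in five counted steps. Checked on this step itself: 71.5 kcal/mol from the rule, 70.8 kcal/mol from the calculation, a distance of 0.7 kcal/mol, inside the margin.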